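Take the bonds that have to be made and broken, label by label, in this reaction: `CS/[CH:7]=[CH:3]/C.C[C:9](=[O:2])[O:10][OH:5]>>CS[C@@H:7]1[C@@H:3](C)[O:5]1.C[C:9]([OH:2])=[O:10]`. As drawn, from left to right, this step is an epoxidation of an alkene by a peracid (the Prilezhaev reaction). What are the two molecules? On the left stands `C/[CH:3]=[CH:7]/SC`, an alkene with a sulfur atom on it. Its double bond joins C7 and C3. C7 bears one hydrogen and a methylsulfanyl group, attached through sulfur; the sulfur's other bond goes to a methyl group of its own. C3 bears one hydrogen and a methyl group. As drawn, the sulfur atom and the methyl group on C3 lie on opposite sides of the double bond. Beside the alkene stands `C[C:9](=[O:2])[O:10][OH:5]`, peracetic acid. Read its chain from the carbon end: C9 bears a methyl group, a double bond to O2 and a single bond to O10; O10 is bonded to O5, and O5 bears H5. Which bonds form? Three of them: C3-O5, C7-O5 and H5-O2. Which bonds break? You can find two: O5-O10, the oxygen-oxygen bond of the peracid, and O5-H5. And what of the bonds that stay but change their order? C3-C7 drops to a single bond. C9-O2 drops to a single bond, and O10-C9 rises to a double bond. Where do you find O5 on the right? In `CS[C@H:7]1[O:5][C@@H:3]1C`, which has a new three-membered ring of C3, C7 and O5. On that ring, C7 now bears the sulfur group and a hydrogen, and C3 the methyl group and a hydrogen. The other product is `C[C:9](=[O:10])[OH:2]`, acetic acid, in which C9 bears a double bond to O10 and O2 bears the former H5. B3LYP-D3(BJ)/def2-SVP for energies, geometries and harmonic frequencies alike, ideal gases at 298.15 K and 1 atm each; in this class two molecules meet at the saddle point, and barriers count from the separated molecules. A Gibbs free energy of activation adds to the electronic barrier the changes in zero-point energy, thermal enthalpy and, times minus the temperature, entropy. In electronic energy 7.3 kcal/mol, in free energy 18.9 kcal/mol: this reaction's correction comes to +11.6 kcal/mol. The entropy term alone comes to +11.5 kcal/mol: at the saddle point two molecules move as one unit, and free motion has turned into vibration. 177 reactions counted for the class: a median correction of +10.8 kcal/mol, four in five between +10.2 kcal/mol and +11.8 kcal/mol; here it lies inside that range. Adding 10.8 kcal/mol to the electronic barrier of each of these reactions gave the one in free energy to within 1.0 kcal/mol in at least four cases in five: the margin to keep. This reaction's own sum, 18.1 kcal/mol, misses the computed 18.9 kcal/mol by 0.8 kcal/mol: inside the margin. B3LYP-D3(BJ)/def2-SVP puts this step's electronic barrier too low. On the same geometries ωB97M-V/def2-TZVP gives this step an electronic barrier of 20.3 kcal/mol, though it may overshoot there.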